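A: The forecaster thought of the four-membered lactone ring on seeing `C/C(Br)=[C:7]1/[CH2:9][C:8](=O)[O:1]1>>CC(Br)=[C:7]=[CH2:9].O=[C:8]=[O:1]`. As drawn, from left to right, this step is a loss of carbon dioxide from a 4-alkylidene beta-lactone to an allene. The ring holds O1, C7, C9 and C8, with C8 as the carbonyl carbon and C7 carrying the exocyclic double bond to the carbon that bears bromine and methyl. As drawn, O1-C7 and C9-C8 break, while C9-C7 and C8-O1 each rise to a double bond.

B: What did that suggest about the climb?

A: The forecaster reasoned that two ring bonds would have to break in one event. The forecaster argued that opening the ring and making stable carbon dioxide would be the only compensation. The cumulated allene should pay back less than a simple alkene, since, the forecaster mistakenly thought, the substituents at C7 would have to twist into the perpendicular allene geometry; in fact the planes of the two end groups are already perpendicular in the lactone.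

B: Would the two bonds go in step?

A: The forecaster thought not. It reasoned that O1 could leave first as the partly negative end of the ester group. C7 should take up cationic character, with help from the methyl on the neighbouring carbon. C9-C8 was thought to persist in good part, since a plain alkyl-to-carbonyl bond would have little polarization to drive its rupture. O1-C7 should therefore be clearly the longer of the two at the transition state.

B: And the look of that transition state?

A: The forecaster concluded that both bonds would be clearly stretched and the allene only partly formed, and that the saddle point would be central.

B: Then take the carbon-carbon bond in the optimised structures.

A: The path sets out from a C9-C8 distance of 1.53 Å at the reactant end of the path. The saddle structure has a C9-C8 distance of 1.81 Å at the transition state. The forecast of 1.90 Å for C9-C8 came out 0.09 Å too long, which counts as a hit.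

B: The carbon-oxygen bond?

A: It starts with an O1-C7 distance of 1.41 Å at the reactant end of the path. The saddle structure has an O1-C7 distance of 2.15 Å at the transition state. The forecast of 2.10 Å for O1-C7 came out 0.05 Å too short, which counts as a hit.

B: What motion carries the molecule across?

A: The structure carries a single imaginary frequency of 818i cm-1. Of the stretching of the two breaking bonds in the imaginary mode, C9-C8 makes up 66%.

B: Now the electronic side of those bonds.

A: For this, the bond orders are of Wiberg's kind, in the IAO basis and the charges are IAO charges, at B3LYP-D3(BJ)/def2-SVP. The saddle structure shows a C9-C8 bond order of 0.53 at the transition state and an O1-C7 bond order of 0.19. Beside them stand a C9-C7 bond order of 1.32 and a C8-O1 bond order of 1.48.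

B: How far along is each breaking bond?

A: C9-C8 has made 43% of its change in bond order, and O1-C7 has made 80% of its change in bond order. On average the two breaking bonds stand at 62% of their change in bond order. The blind forecast that the transition state would be central does not hold: the saddle point is late.

B: And the sequence along the path?

A: Along the path O1-C7 changes before C9-C8, and along the path the bonds change in one stage. The calculation adds a synchronicity of 0.70 at the transition state.

B: That leaves the energies.

A: For these, the level is ωB97M-V/def2-TZVP//B3LYP-D3(BJ)/def2-SVP in the gas phase and the energies are given in enthalpy, unless something else is named; a barrier is counted from the reactant at its lowest located minimum. Between the two sides the calculation finds a reaction energy in enthalpy between the separate, relaxed molecules of the two sides at ωB97M-V/def2-TZVP//B3LYP-D3(BJ)/def2-SVP in the gas phase that comes to -0.2 kcal/mol.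

B: What does a continuum medium do to the climb?

A: Going from the gas phase to a conductor-like polarizable continuum model of acetonitrile at B3LYP-D3(BJ)/def2-SVP, in electronic energy, lowers the barrier, counted from the reactant at its lowest located minimum, by 1.6 kcal/mol. Going from the gas phase to the SMD (solvation model based on density) continuum model of toluene at B3LYP-D3(BJ)/def2-SVP, in electronic energy, moves the barrier, counted from the reactant at its lowest located minimum, by 0.3 kcal/mol, which counts as about the same.

B: How high is the barrier across the functionals?

A: With the saddle point and the minima on both sides kept as optimised at B3LYP-D3(BJ)/def2-SVP, the barrier in enthalpy above the reactant at its lowest located minimum in the gas phase comes to 45.3 kcal/mol at B3LYP-D3(BJ)/def2-SVP, 41.7 kcal/mol at B3LYP-D3(BJ)/def2-TZVP, 54.0 kcal/mol at M06-2X/6-31G(d), 51.0 kcal/mol at M06-2X/def2-TZVP and 50.0 kcal/mol at ωB97M-V/def2-TZVP. The blind forecast of 41.0 kcal/mol for the barrier in enthalpy above the reactant at its lowest located minimum at ωB97M-V/def2-TZVP//B3LYP-D3(BJ)/def2-SVP in the gas phase came out 9.0 kcal/mol too low.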